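Start with the drawing, class: `FC(F)[CH2:7][OH:9].C[C:4](Cc1ccccn1)=[O:6]>>FC(F)[CH:7]=[O:9].C[C@@H:4](Cc1ccccn1)[OH:6]`. Look at the left side. C7 carries a hydroxyl group, O9 with H9 on it, and also H7, and the neighbour of C7 is a carbon with two fluorines. C4 is a ketone carbon: O6 is double-bonded to it, and it also bears a methyl group and a methylene. That methylene links it to a pyridine ring, at the ring carbon beside the nitrogen. And the right side? C7 now belongs to an aldehyde group, and C4 bears the former H7 and a hydroxyl group.

The step drawn here, read from left to right, is an uncatalysed transfer of two hydrogens from an alcohol to a carbonyl group.

Which bonds change? H7-C7 breaks and H7-C4 forms. O9-H9 breaks and H9-O6 forms. C7-O9 rises to a double bond and C4-O6 drops to a single bond.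

How high is the saddle point between these two ends? And when somebody asks you for the barrier, which number do you give? Several are correct, and you will meet them one by one.

We need a convention to begin with: here the level is ωB97M-V/def2-TZVP//B3LYP-D3(BJ)/def2-SVP in the gas phase, energies are told in electronic energy and a barrier is measured from the separated molecules, save where something else is named. On that convention, the step faces a barrier of 33.0 kcal/mol at ωB97M-V/def2-TZVP//B3LYP-D3(BJ)/def2-SVP in the gas phase, in electronic energy, above the separated molecules.

Now bring in the vibrations. What does zero-point energy do to the number? Going from electronic energy to electronic energy with zero-point energy at B3LYP-D3(BJ)/def2-SVP in the gas phase lowers the barrier, counted from the separated molecules, by 3.1 kcal/mol. You now quote a barrier of 29.9 kcal/mol at ωB97M-V/def2-TZVP//B3LYP-D3(BJ)/def2-SVP in the gas phase, in electronic energy with zero-point energy, above the separated molecules.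

What about enthalpy? Going from electronic energy to enthalpy at B3LYP-D3(BJ)/def2-SVP in the gas phase lowers the barrier, counted from the separated molecules, by 3.8 kcal/mol. The calculation arrives at a barrier of 29.2 kcal/mol at ωB97M-V/def2-TZVP//B3LYP-D3(BJ)/def2-SVP in the gas phase, in enthalpy, above the separated molecules.

And free energy? Going from electronic energy to free energy (harmonic, 1 atm) at B3LYP-D3(BJ)/def2-SVP in the gas phase raises the barrier, counted from the separated molecules, by 9.8 kcal/mol. Here the step stands at a barrier of 42.8 kcal/mol at ωB97M-V/def2-TZVP//B3LYP-D3(BJ)/def2-SVP in the gas phase, in free energy (harmonic, 1 atm), above the separated molecules.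

One more choice concerns the soft vibrations. The treatment of low modes after Grimme gives each vibration an entropy between that of a harmonic oscillator and that of a free rotor, closer to the rotor the softer the vibration, while zero-point energy and enthalpy stay harmonic. How does that move the number? Going from electronic energy to free energy (low modes after Grimme, 1 atm) at B3LYP-D3(BJ)/def2-SVP in the gas phase raises the barrier, counted from the separated molecules, by 10.7 kcal/mol. The step then shows a barrier of 43.7 kcal/mol at ωB97M-V/def2-TZVP//B3LYP-D3(BJ)/def2-SVP in the gas phase, in free energy (low modes after Grimme, 1 atm), above the separated molecules.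

Last comes the standard state. The harmonic treatment gives a barrier of 40.9 kcal/mol at ωB97M-V/def2-TZVP//B3LYP-D3(BJ)/def2-SVP in the gas phase, in free energy (harmonic, 1 M), above the separated molecules. The low modes after Grimme give a barrier of 41.9 kcal/mol at ωB97M-V/def2-TZVP//B3LYP-D3(BJ)/def2-SVP in the gas phase, in free energy (low modes after Grimme, 1 M), above the separated molecules.

Where does the step lead? The path ends with a 10.8 kcal/mol reaction energy at B3LYP-D3(BJ)/def2-SVP in the gas phase, in electronic energy, between the minima at the two ends of the path. The same path carries an 11.2 kcal/mol reaction energy at ωB97M-V/def2-TZVP//B3LYP-D3(BJ)/def2-SVP in the gas phase, in electronic energy, between the minima at the two ends of the path.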